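Notes to self, one step to keep in my head: `CO[c:5]1[cH:4][cH:7]c(=O)o[cH:6]1.CO[C:2]#[CH:1]>>CO[C:5]1=[CH:4][C@@H:7]2C(=O)O[C@H:6]1[CH:1]=[C:2]2OC`.

The forecaster pictured the ring carbons C6, C5, C4 and C7 as a four-carbon diene and the alkyne as the piece that closes onto its two ends.

As drawn, from left to right, this step is a Diels-Alder reaction of a 2-pyrone with an alkyne.

Partner A is `CO[c:5]1[cH:4][cH:7]c(=O)o[cH:6]1`, which bears C4, C5, C6 and C7, and partner B is `[CH:1]#[C:2]OC`, which bears C1 and C2.

Reading the drawing before anything else: partner A is a six-membered ring with the ester group built into it. C5 carries one methoxy group and C2 carries the other, while C1 carries a hydrogen. C7 stands next to the carbonyl carbon and C6 next to the ring oxygen. Two bonds form, C7-C2 and C6-C1. In the product C4 and C5 are joined by a double bond, C1 and C2 by another, and the ring oxygen with the carbonyl carbon spans C6 and C7 as a bridge.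

Back to the forecast, since I want its reasoning in front of me. The forecaster judged C6 to be the electrophilic end of the chain through its conjugation with the carbonyl. It reasoned that the methoxy group on C5 would blunt this somewhat. The forecaster reasoned that the methoxy group on C2 would concentrate the nucleophilic character of the alkyne on C1. Joining those two ends, C6-C1 should be the tighter of the new bonds at the transition state, and C7-C2 should be the looser one.

For the height, alkynes were expected to be poorer partners than alkenes, and the pyrone should have to surrender part of its ring stabilization. The methoxy group on the alkyne and the lactone conjugation should lower the barrier somewhat relative to an unsubstituted pair. The forecaster judged the transition state to be central, neither reactant-like nor product-like.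

Turning to the calculation, the frontier orbitals of the separate partners are the place to start. Partner A has the HOMO of partner A at -6.1 eV at B3LYP-D3(BJ)/def2-SVP and the LUMO of partner A at -1.9 eV at B3LYP-D3(BJ)/def2-SVP. Partner B has the HOMO of partner B at -6.6 eV at B3LYP-D3(BJ)/def2-SVP and the LUMO of partner B at 1.3 eV at B3LYP-D3(BJ)/def2-SVP. The gap from the HOMO of partner A to the LUMO of partner B at B3LYP-D3(BJ)/def2-SVP, 7.4 eV, is larger than the gap from the HOMO of partner B to the LUMO of partner A at B3LYP-D3(BJ)/def2-SVP, 4.7 eV.

Next, energies. The level is ωB97X-D/def2-SVP//B3LYP-D3(BJ)/def2-SVP in the gas phase and the energies are given in electronic energy, unless something else is named; a barrier is counted from the separated molecules. The path runs in one stage, so there is one saddle point to ask about. How high does it stand? Across the methods, the barrier in electronic energy above the separated molecules in the gas phase, always with the saddle point and the minima on both sides as optimised at B3LYP-D3(BJ)/def2-SVP, comes to 17.3 kcal/mol at B3LYP-D3(BJ)/def2-SVP, 16.2 kcal/mol at B3LYP-D3(BJ)/6-31G(d), 19.0 kcal/mol at M06-2X/6-31G(d), 17.4 kcal/mol at PBE0-D3(BJ)/def2-TZVP and 21.3 kcal/mol at ωB97X-D/def2-SVP. The blind forecast of 25.0 kcal/mol for the barrier in electronic energy above the separated molecules at ωB97X-D/def2-SVP//B3LYP-D3(BJ)/def2-SVP in the gas phase was 3.7 kcal/mol too high.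

For the whole step, the calculation has a -60.1 kcal/mol reaction energy in electronic energy between the separate, relaxed molecules of the two sides at ωB97X-D/def2-SVP//B3LYP-D3(BJ)/def2-SVP in the gas phase.

Now the geometry of the saddle point, one new bond at a time. The optimised structure has a C7-C2 distance of 2.39 Å at the transition state. The forecast of 2.50 Å for C7-C2 was 0.11 Å too long, which counts as a hit. The other new bond shows a C6-C1 distance of 2.20 Å. The forecast of 2.15 Å for C6-C1 was 0.05 Å too short, which counts as a hit. For scale, the calculation has a C7-C2 distance of 1.52 Å at the product end of the path and a C6-C1 distance of 1.52 Å.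

What about the electrons in these bonds? The charges are IAO charges and the bond orders are of Wiberg's kind, in the IAO basis, at B3LYP-D3(BJ)/def2-SVP. The two new bonds carry a bond order of 0.23 for C7-C2 at the transition state and a bond order of 0.33 for C6-C1. Around the ring, the structure has a bond order of 1.35 for C4-C5, a bond order of 1.45 for C7-C4 and a bond order of 1.31 for C5-C6. The old alkyne link stands at a bond order of 2.38 for C2-C1.

How much of the bond change is done at the saddle point? C7-C2 has made 23% of its change in bond order, and C6-C1 has made 33% of its change in bond order. On average the two forming bonds stand at 28% of their change in bond order. The blind forecast that the transition state would be central does not hold: the saddle point is early.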